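For the step `[H]/[N:2]=[CH:6]\C.[H]/[N:4]=[CH:3]/N>>C[C@@H:6]1[NH:2][C@@H:3](N)[NH:4]1`, which bonds change, how far apart do its barriers lie in two kinds of calculation on one set of geometries, and where does that gap stand among steps of its class?

The bonds to be made are C6-N4 and N2-C3, while C6-N2 and C3-N4 each drop to a single bond. What is called its class here: steps of two public data sets, computed anew, whose bonds form, break and change in order between the same elements and in the same pattern as this one's.

The imine `[H]/[N:2]=[CH:6]\C` is ethanimine. Its C6 carries a methyl group and one hydrogen and is doubly bonded to N2, which carries one hydrogen. As drawn, the hydrogen on N2 stands on the same side of the double bond as the methyl group. The amidine `[H]/[N:4]=[CH:3]/N` is formamidine. Its C3 carries an amino group and one hydrogen and is doubly bonded to N4, which also carries one hydrogen. As drawn, the hydrogen on N4 stands on the side of the double bond opposite the amino group. Both molecules are neutral, and each brings one double bond between carbon and nitrogen to the step.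

The carbon of each molecule bonds to the nitrogen of the other: C6 to N4, and C3 to N2. The methyl carbon and the amino nitrogen stand outside the reacting atoms, which are C6, N2, C3 and N4. At the saddle point these reacting atoms form a ring of four atoms.

The product `C[C@H:6]1[NH:4][C@H:3](N)[NH:2]1` is a saturated ring of four atoms in which carbon and nitrogen alternate. C6 now bears the methyl group, its hydrogen and two ring nitrogens, and C3 bears the amino group, its hydrogen and two ring nitrogens. N2 and N4 each bear one hydrogen between two ring carbons. C6 and C3 are drawn as stereocentres.

Both barriers are electronic energies in the gas phase, counted from the separated molecules, on geometries from B3LYP-D3(BJ)/def2-SVP. At B3LYP/def2-SVP this step's barrier is 52.1 kcal/mol, at B3LYP-D3(BJ)/def2-SVP 47.3 kcal/mol: a move by -4.8 kcal/mol. Eight of ten of the 31 steps of its class computed alike show a move between -6.9 kcal/mol and -5.5 kcal/mol, with a median of -6.5 kcal/mol: this step lies over the upper end of that span. For a next step of this class computed alike: add the class's median to the barrier at B3LYP/def2-SVP and allow for 1.0 kcal/mol: in eight of ten or more of these steps the sum lay that near the barrier at B3LYP-D3(BJ)/def2-SVP. This step's own sum, 45.6 kcal/mol, misses its barrier at B3LYP-D3(BJ)/def2-SVP by 1.7 kcal/mol: more than the allowance; with nothing added the two barriers lie 4.8 kcal/mol apart; this step is itself among the 31 steps counted.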